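`c1cncc(-c2c[c:8]([O:9][CH2:10][CH:6]=[CH2:4])[cH:5][cH:1][cH:7]2)c1`

Start with what you can see in the drawing. Ring carbon C8 carries the ether oxygen O9, and O9 carries an allyl chain through C10, with C6 and C4 as its double bond. Beside C8 sits C5, a ring carbon bearing a hydrogen, and the pyridyl group stands on the ring carbon para to C5. What happens to these atoms? Here is the reaction as drawn: `c1cncc(-c2c[c:8]([O:9][CH2:10][CH:6]=[CH2:4])[cH:5][cH:1][cH:7]2)c1>>C1=C(c2cccnc2)[CH:7]=[CH:1][C@@H:5]([CH2:4][CH:6]=[CH2:10])[C:8]1=[O:9]`.

As drawn, from left to right, this step is a Claisen-type [3,3]-sigmatropic rearrangement of an allyl vinyl or allyl aryl ether, sulfide or amine.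

Read the two sides against each other. C5-C4 forms and O9-C10 breaks. C8-O9 rises to a double bond, C10-C6 gains double-bond character, and C6-C4 drops to a single bond. In the ring, C5-C8 and C5-C1 drop to single bonds, and C1-C7 rises to a double bond. At the saddle point, C5, C8, O9, C10, C6 and C4 form a six-membered ring, and its shape is a boat.

What should such a step cost? The forecaster reasoned that a boat should sit above a chair, because eclipsing between the forming and breaking ends should add to the barrier. It also expected an unfavorable contact between the central atoms C8 and C6. The pyridyl group was thought to draw electron density from the ring, which should weaken the nucleophilic character of C5 and raise the barrier a little. And where should the step end? The forecaster reasoned that gaining a carbonyl should be favorable. It expected the loss of the aromatic ring to cancel most of that gain. Conjugation of the pyridyl group with the carbonyl should compensate in part. The forecaster concluded that the product should lie below the reactant.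

So how high is the barrier? Unless the sentence names something else, read every energy as electronic energy at ωB97M-V/def2-TZVP on geometries from B3LYP-D3(BJ)/def2-SVP in the gas phase and every barrier as measured from the reactant at its lowest located minimum. For this saddle point the calculation finds a 45.0 kcal/mol barrier at ωB97M-V/def2-TZVP//B3LYP-D3(BJ)/def2-SVP in the gas phase, in electronic energy, above the reactant at its lowest located minimum. On that height, the blind forecast of 38.0 kcal/mol for the barrier in electronic energy above the reactant at its lowest located minimum at ωB97M-V/def2-TZVP//B3LYP-D3(BJ)/def2-SVP in the gas phase was 7.0 kcal/mol too low.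

Does the number depend on the kind of energy? Take the number you just saw as your base and go one term at a time. With zero-point energy you reach a 43.3 kcal/mol barrier at ωB97M-V/def2-TZVP//B3LYP-D3(BJ)/def2-SVP in the gas phase, in electronic energy with zero-point energy, above the reactant at its lowest located minimum. Enthalpy yields a 43.1 kcal/mol barrier at ωB97M-V/def2-TZVP//B3LYP-D3(BJ)/def2-SVP in the gas phase, in enthalpy, above the reactant at its lowest located minimum. The harmonic free energy comes out as a 44.0 kcal/mol barrier at ωB97M-V/def2-TZVP//B3LYP-D3(BJ)/def2-SVP in the gas phase, in free energy (harmonic, 1 atm), above the reactant at its lowest located minimum. Treating the low modes after Grimme gives a 43.7 kcal/mol barrier at ωB97M-V/def2-TZVP//B3LYP-D3(BJ)/def2-SVP in the gas phase, in free energy (low modes after Grimme, 1 atm), above the reactant at its lowest located minimum.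

The standard state of a free energy for a dissolved species is the fixed concentration to which that free energy is referred. Moving the harmonic free energy to that reference, you find a 44.0 kcal/mol barrier at ωB97M-V/def2-TZVP//B3LYP-D3(BJ)/def2-SVP in the gas phase, in free energy (harmonic, 1 M), above the reactant at its lowest located minimum. The Grimme treatment there arrives at a 43.7 kcal/mol barrier at ωB97M-V/def2-TZVP//B3LYP-D3(BJ)/def2-SVP in the gas phase, in free energy (low modes after Grimme, 1 M), above the reactant at its lowest located minimum.

From where is all this counted? Every barrier so far starts from the reactant at its lowest located minimum. The path itself begins at a minimum of its own, and from there you read a 44.4 kcal/mol barrier at ωB97M-V/def2-TZVP//B3LYP-D3(BJ)/def2-SVP in the gas phase, in electronic energy, above the minimum at the reactant end of the path.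

Now, where does the step lead? The step carries a 9.3 kcal/mol reaction energy at ωB97M-V/def2-TZVP//B3LYP-D3(BJ)/def2-SVP in the gas phase, in electronic energy, between the reactant and the product, each at its lowest located minimum. The blind forecast of -3.0 kcal/mol for the reaction energy in electronic energy between the reactant and the product, each at its lowest located minimum at ωB97M-V/def2-TZVP//B3LYP-D3(BJ)/def2-SVP in the gas phase was 12.3 kcal/mol too low. Next stands a 10.3 kcal/mol reaction energy at ωB97M-V/def2-TZVP//B3LYP-D3(BJ)/def2-SVP in the gas phase, in electronic energy, between the minima at the two ends of the path. Last comes an 11.5 kcal/mol reaction energy at B3LYP-D3(BJ)/def2-SVP in the gas phase, in electronic energy, between the minima at the two ends of the path.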